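Exam question: follow this step from the reactant end of the path to the product end, and say where its transition state lies.

Answer: at the reactant end stands an open chain, and the step as drawn is `CC(C)(C)[C:6](=[CH2:7])[N-:4][N+:2]#[C:8]C>>CC(C)(C)[C:6]1=[N:4][N:2]=[C:8](C)[CH2:7]1`. As drawn, from left to right, this step is a 1,5-electrocyclisation of an N-vinyl nitrile imine.

Read along the chain of the reactant, the atoms run C7, C6, N4, N2, C8. C7 is a methylene end and carries two hydrogens. It is doubly bonded to C6, which also carries a tert-butyl group. C6 is bonded to N4, which bears the formal negative charge. N4 is bonded to N2, which bears the formal positive charge. N2 is triply bonded to C8, and C8 carries a methyl group. C7 and C8 have no bond to each other in the reactant.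

The reactant is a single molecule, and the product holds the same atoms. The product is a ring of five atoms, two of them nitrogen, and it has no formal charges. The one bond that forms is C8-C7, and no bond breaks in the drawing. C6-C7 drops to a single bond. N4-C6 rises to a double bond. C8-N2 is triple in the reactant and double in the product. The tert-butyl group stays on C6 and the methyl group stays on C8.

For what comes next, the level is B3LYP-D3(BJ)/def2-SVP in the gas phase and the energies are given in electronic energy, unless something else is named; a barrier is counted from the minimum at the reactant end of the path. Here bond orders are Wiberg bond orders in the IAO basis.

Where does the transition state lie? The transition state comes at 29% of the stretch of the path in which the bonds change.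

How far apart are C8 and C7 there? At 29% of the stretch of the path in which the bonds change the electronic energy at B3LYP-D3(BJ)/def2-SVP in the gas phase is 17.9 kcal/mol above the minimum at the reactant end of the path, with C8-C7 at 2.39 Å (bond order 0.33).

How high is the barrier of the step? The reactant has to cross a barrier of 17.9 kcal/mol in electronic energy above the minimum at the reactant end of the path at B3LYP-D3(BJ)/def2-SVP in the gas phase. Beside it stands a barrier of 14.7 kcal/mol in electronic energy above the minimum at the reactant end of the path at ωB97M-V/def2-TZVP//B3LYP-D3(BJ)/def2-SVP in the gas phase.

How far has the bond change come at the transition state? Judged by how far the bond change has come at the transition state, 27% (under 40% early, over 60% late), the transition state is early; the per cent of the stretch says where it lies on the way, which is another measure. The path has a single stage.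

At which point of the stretch does C8-C7 reach the midpoint of its change? C8-C7 is half changed at 47% of the stretch of the path in which the bonds change.

And where do C8 and C7 stand at the last point of the stretch to be looked at? At 99% of the stretch of the path in which the bonds change the electronic energy at B3LYP-D3(BJ)/def2-SVP in the gas phase is 24.4 kcal/mol below the minimum at the reactant end of the path, with C8-C7 at 1.65 Å (bond order 0.96). At 99% of that stretch the path is not yet at its end: the energy there lies 15.8 kcal/mol above the minimum at the product end of the path. The step has a reaction energy of -40.2 kcal/mol in electronic energy between the minima at the two ends of the path at B3LYP-D3(BJ)/def2-SVP in the gas phase. On the same geometries the more reliable ωB97M-V/def2-TZVP gives this step a reaction energy of -51.4 kcal/mol.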